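`C[N-:1][N+:6]#[C:3]C(F)(F)F.C/[CH:4]=[CH:7]\[N+](=O)[O-]`

Two bonds have to be made, C3-C4 and N1-C7, in `C[N-:1][N+:6]#[C:3]C(F)(F)F.C/[CH:4]=[CH:7]\[N+](=O)[O-]>>C[N:1]1[N:6]=[C:3](C(F)(F)F)[C@@H:4](C)[C@H:7]1[N+](=O)[O-]`. Each new bond joins one atom of each partner. Both partners keep all their atoms. C4-C7 drops to a single bond, and C3-N6 drops from a triple to a double bond.

The step drawn here, read from left to right, is a 1,3-dipolar cycloaddition of a nitrile imine to an alkene.

Now the partners, one at a time. In `C[N-:1][N+:6]#[C:3]C(F)(F)F`, N1 carries a methyl group and a formal negative charge. It is bonded to N6, which has the formal positive charge and a triple bond to C3. C3 carries the trifluoromethyl group. So the atoms that matter here form a chain of three, N1, N6 and C3, with N1 and C3 at its ends.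

The other partner, `C/[CH:4]=[CH:7]\[N+](=O)[O-]`, has the double bond C4-C7. C4 carries a methyl group, C7 carries the nitro group, and each of the two alkene carbons has one hydrogen. The trifluoromethyl group and both methyl groups take no part in the bonds that change.

Reading the labels across: C3 is joined to C4 and N1 to C7, so the methyl-bearing carbon sits next to the carbon with the trifluoromethyl group, and the nitro-bearing carbon sits next to the methylated nitrogen. The product `C[C@@H:4]1[C:3](C(F)(F)F)=[N:6][N:1](C)[C@@H:7]1[N+](=O)[O-]` is a five-membered ring with its two nitrogens adjacent. Its ring atoms, in order, are N1, N6, C3, C4 and C7. The drawn ring has one double bond, between a nitrogen and a carbon. C4 and C7 are both stereocentres in it. The only formal charges left in the drawing are those of the nitro group.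

For the numbers from here on, here the level is B3LYP-D3(BJ)/def2-SVP in the gas phase, energies are told in electronic energy and a barrier is measured from the complex of the two partners, save where something else is named. For the bonds, the charges are IAO charges and the bond orders are of Wiberg's kind, in the IAO basis.

The atoms to watch are C3 against C4 and N1 against C7. At 26% of the stretch of the path in which the bonds change, the electronic energy at B3LYP-D3(BJ)/def2-SVP in the gas phase is 6.2 kcal/mol above the complex of the two partners, with C3-C4 at 2.37 Å (bond order 0.20), N1-C7 at 2.50 Å (0.13).

Where does the transition state lie? 32% of the stretch of the path in which the bonds change lies before the transition state.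

How high is that saddle point? It stands at a 6.5 kcal/mol barrier above the complex of the two partners, in electronic energy at B3LYP-D3(BJ)/def2-SVP in the gas phase. Beside it goes a 9.6 kcal/mol barrier above the complex of the two partners, in electronic energy at ωB97M-V/def2-TZVP//B3LYP-D3(BJ)/def2-SVP in the gas phase.

Is this transition state early or late? Early or late is judged here by the bond orders: on average the two forming bonds have come 22% of their way at the transition state (early under 40%, late over 60%), which makes it early; the place on the way, in per cent of the stretch, is a second measure. The path runs in one stage.

What do C3-C4 and N1-C7 look like at the close of that stretch? At 98% of the stretch of the path in which the bonds change, the electronic energy at B3LYP-D3(BJ)/def2-SVP in the gas phase is 48.2 kcal/mol below the complex of the two partners, with C3-C4 at 1.57 Å (bond order 0.96), N1-C7 at 1.57 Å (0.94). At 98% of that stretch the path is not yet at its end: the energy there lies 15.5 kcal/mol above the minimum at the product end of the path. The calculation gives a -63.7 kcal/mol reaction energy between the minima at the two ends of the path, in electronic energy at B3LYP-D3(BJ)/def2-SVP in the gas phase.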